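In `N#CC[C@H:3]1[CH2:9][C:2](=O)[O:5]1>>N#CC[CH:3]=[CH2:9].O=[C:2]=[O:5]`, the bonds to be broken are C9-C2 and C3-O5. As drawn, from left to right, this step is a loss of carbon dioxide from a beta-lactone ([2+2] cycloreversion to an alkene). The reactant, `N#CC[C@H:3]1[CH2:9][C:2](=O)[O:5]1`, has a ring of four atoms with a cyanomethyl group attached. The ring consists of C3, the methylene carbon C9, the carbonyl carbon C2 and the ring oxygen O5. C3 carries the cyanomethyl group and one hydrogen, and it is the one stereocentre drawn. C2 also bears the unlabelled carbonyl oxygen. The product side has two separate molecules. One is carbon dioxide, `O=[C:2]=[O:5]`, in which C2 is doubly bonded to O5 and to the unlabelled oxygen. The other is the nitrile `[CH2:9]=[CH:3]CC#N`, with a terminal alkene and no stereocentre. No atom pair is bonded on the product side that was unbonded in the reactant. C9-C3 rises to a double bond. O5-C2 rises to a double bond. Both levels are run on one set of geometries, from B3LYP-D3(BJ)/def2-SVP; a reaction energy is the difference between the separate, relaxed molecules of the two sides; the comparison is of electronic energies in the gas phase. For this step the calculation gives a reaction energy of -9.2 kcal/mol at B3LYP-D3(BJ)/def2-SVP and of -14.4 kcal/mol at B3LYP-D3(BJ)/def2-TZVP, a shift of -5.2 kcal/mol. Over 172 counted steps of this class, shifts run from -6.7 kcal/mol to -5.1 kcal/mol in eight cases of ten, with a median of -6.0 kcal/mol; this step, one of those counted, lies inside that span. On a further step of the class, take 6.0 kcal/mol off the value at B3LYP-D3(BJ)/def2-SVP, and the result estimates that step's reaction energy at B3LYP-D3(BJ)/def2-TZVP; 0.9 kcal/mol is the margin, that span's farthest reach from its median; that margin is on the change of level alone. Applied to this step, the rule turns -9.2 kcal/mol into -15.2 kcal/mol (less 6.0 kcal/mol); the value computed at B3LYP-D3(BJ)/def2-TZVP is -14.4 kcal/mol, 0.8 kcal/mol away, inside the margin.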